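`[CH:9]#[N+:6][S-:5].FC(F)(F)[N:7]=[CH2:4]`

What does a methyl group in place of the hydrogen on C9 do to the barrier and to the transition state of this ring closure?

The two structures differ in one group, the one on C9. The hydrogen member reacts as `[CH:9]#[N+:6][S-:5].FC(F)(F)[N:7]=[CH2:4]>>FC(F)(F)[N:7]1[CH:9]=[N:6][S:5][CH2:4]1`, and the methyl member as `C[C:9]#[N+:6][S-:5].FC(F)(F)[N:7]=[CH2:4]>>C[C:9]1=[N:6][S:5][CH2:4][N:7]1C(F)(F)F`. Everything else is shared: the chain C9, N6, S5 in the one molecule, and in the other the trifluoromethyl group on N7 and the methylene end C4. Two bonds form, C9-N7 and S5-C4. N7-C4 drops to a single bond, and C9-N6 goes from triple to double as drawn. The varied group stands directly on C9, an atom that gains a bond, and S5 lies two bonds away from C9 through N6.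

How high is the barrier with each group? At each transition state, how far has each new bond come, and what charge stands on C9 and on N7? How evenly do the bonds change? Where does each step end?

The barrier comes up for answer at this point. Unless something else is named, an energy here is an electronic energy at ωB97M-V/def2-TZVP on geometries from B3LYP-D3(BJ)/def2-SVP in the gas phase, and a barrier is counted from the separated molecules. In the calculation, going from the hydrogen member to the methyl member lowers the barrier in electronic energy above the separated molecules at ωB97M-V/def2-TZVP//B3LYP-D3(BJ)/def2-SVP in the gas phase by 2.3 kcal/mol, from 2.5 kcal/mol to 0.2 kcal/mol.

Now the two transition states, bond by bond. The charges are IAO charges and the bond orders are of Wiberg's kind, in the IAO basis, at B3LYP-D3(BJ)/def2-SVP. As for the position on the path, the transition state is early in both members. The bonds to take up are C9-N7, on the atom with the varied group, and then S5-C4, at the other end of the chain. S5-C4 and C9-N7 are about equally far along at the transition state of the hydrogen member. Across the two members, the two members are about the same in the mean share of their change in bond order that the two forming bonds have made, the charge on S5 and the charge on C4, all at the transition state.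

Next come the two atoms of the new C9-N7 bond. The charge on C9 at the transition state of the methyl member, 0.21 e, is more positive than that at the transition state of the hydrogen member, 0.02 e. On the other atom of this bond, the charge on N7 at the transition state of the methyl member, -0.35 e, is more negative than that at the transition state of the hydrogen member, -0.32 e. On the evenness of the bond changes, the synchronicity at the transition state of the hydrogen member, 0.91, is larger than that at the transition state of the methyl member, 0.80.

Each product is a ring of five atoms, with C9 double-bonded to N6 and the trifluoromethyl group on N7: `FC(F)(F)N1C=NSC1` and `CC1=NSCN1C(F)(F)F`. For the whole step, the reaction energy in electronic energy between the separate, relaxed molecules of the two sides at ωB97M-V/def2-TZVP//B3LYP-D3(BJ)/def2-SVP in the gas phase for the methyl member, -47.4 kcal/mol, is higher than that for the hydrogen member, -50.7 kcal/mol.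

For the reader's comparison with the first pair of barriers, the barrier in electronic energy above the separated molecules at B3LYP-D3(BJ)/def2-SVP in the gas phase for the methyl member, -3.5 kcal/mol, is lower than that for the hydrogen member, -1.0 kcal/mol.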